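Look at the drawing before anything else. Here is the benzyl member: `Br[C:1]([CH:7]=[CH2:4])=[CH2:2].c1ccc(CC[CH:8]=[O:5])cc1>>Br[C:1]1=[CH:7][CH2:4][C@@H:8](CCc2ccccc2)[O:5][CH2:2]1`. And here is the methoxymethyl member: `Br[C:1]([CH:7]=[CH2:4])=[CH2:2].COCC[CH:8]=[O:5]>>COCC[C@H:8]1[CH2:4][CH:7]=[C:1](Br)[CH2:2][O:5]1`. Which groups sit on the reacting atoms? In the diene `[CH2:4]=[CH:7][C:1](=[CH2:2])Br`, bromine sits on C1, right next to the methylene end C2, and the other methylene end, C4, is joined to C7. The aldehyde brings C8 and O5, and C8 carries the chain. Two bonds form, C4-C8 and C2-O5, and a new ring closes.

What has been changed? C8 holds a methylene, and on that methylene stands the varied group: benzyl in one member, methoxymethyl in the other. The change sits further off, on no reacting atom and next to none.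

What should that do to the barrier? The forecaster reasoned that either group would reach the carbonyl only weakly through the saturated chain. It expected small effects that would compete with each other. It judged that the two barriers would be about equal. It guessed that the benzyl member might have the very slightly lower barrier through contact between its ring and the diene.

Unless something else is named, barriers are counted from the separated molecules and given in electronic energy, in the gas phase, at ωB97M-V/def2-TZVP//B3LYP-D3(BJ)/def2-SVP. The blind forecast that the two barriers would come out about the same does not hold: the barrier in electronic energy above the separated molecules at ωB97M-V/def2-TZVP//B3LYP-D3(BJ)/def2-SVP in the gas phase for the benzyl member, 28.2 kcal/mol, is higher than that for the methoxymethyl member, 26.6 kcal/mol. On the size of the gap, the blind forecast of 0.5 kcal/mol for the gap between the two barriers in electronic energy above the separated molecules at ωB97M-V/def2-TZVP//B3LYP-D3(BJ)/def2-SVP in the gas phase came out 1.1 kcal/mol too small. Side by side, the barrier in electronic energy above the separated molecules at ωB97M-V/def2-TZVP//B3LYP-D3(BJ)/def2-SVP in the gas phase of the methoxymethyl member lies 1.6 kcal/mol below that of the benzyl member.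

Now you can turn to the transition states. In each member the reacting atoms form a ring of six atoms at the transition state, endo. Which bond do you look at now? The varied chain hangs on C8. C4-C8 is the bond that forms at that carbon. How long is it? The optimised structures show a C4-C8 distance of 2.08 Å at the transition state of the benzyl member and a C4-C8 distance of 2.05 Å at the transition state of the methoxymethyl member.

And C2-O5, the bond that forms at the carbonyl oxygen? C2-O5 at the transition state of the methoxymethyl member, 2.01 Å, is longer than that bond at the transition state of the benzyl member, 1.97 Å.

Next comes the bond order, and by bond order is meant the Wiberg bond order in the IAO basis, at B3LYP-D3(BJ)/def2-SVP. Where does each bond stand on its way? The two members are about the same in the share of its change in bond order that C4-C8 has made and the share of its change in bond order that C2-O5 has made, all at the transition state, and the transition state is central in both members.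

Where does the step end? The reaction energy in electronic energy between the separate, relaxed molecules of the two sides at ωB97M-V/def2-TZVP//B3LYP-D3(BJ)/def2-SVP in the gas phase for the benzyl member, -29.7 kcal/mol, and that for the methoxymethyl member, -29.5 kcal/mol, are about the same.

One more look at the barriers: the barrier in electronic energy above the separated molecules at B3LYP-D3(BJ)/def2-SVP in the gas phase for the benzyl member, 22.2 kcal/mol, and that for the methoxymethyl member, 21.4 kcal/mol, are about the same.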